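How high is the barrier of this step, when one saddle point can be quoted as several different numbers?

Begin with the two partners as drawn. In `Br[C:4]#[N+:3][O-:5]` a bromine sits on C4, and C4 is joined through N3 to O5. In `C[C:7](C)=[CH:9]c1c(F)c(F)c(F)c(F)c1F` two methyl groups sit on C7, while C9 carries one hydrogen and a pentafluorophenyl ring. The whole step reads `Br[C:4]#[N+:3][O-:5].C[C:7](C)=[CH:9]c1c(F)c(F)c(F)c(F)c1F>>C[C:7]1(C)[C:4](Br)=[N:3][O:5][C@H:9]1c1c(F)c(F)c(F)c(F)c1F`.

The step drawn here, read from left to right, is a 1,3-dipolar cycloaddition of a nitrile oxide to an alkene.

C4-C7 and O5-C9 are the two bonds that form, and they close a ring of five atoms: C4, N3, O5, C9 and C7. C7-C9 drops to a single bond, and C4-N3, drawn triple on the left, stands double on the right.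

Before any number, let us see what the structures alone suggested to somebody without a computer. The forecaster reasoned that forming a quaternary centre at C7 would slow the step. It expected the pentafluorophenyl ring to lower the pi orbital of the alkene and to offset some of that cost. The forecaster thought the bromine on C4 would add little electronic push. For the energy of the whole step, the forecaster pictured the five-membered product as a stable heterocycle. It judged that the gem-dimethyl substitution would cost the product only a little.

A barrier is a difference, so it needs two points: the saddle point and a zero. Here is the convention we start from: unless something else is named, an energy here is an electronic energy at ωB97M-V/def2-TZVP on geometries from B3LYP-D3(BJ)/def2-SVP in the gas phase and a barrier is counted from the separated molecules. On that footing the calculation arrives at a barrier of 12.6 kcal/mol at ωB97M-V/def2-TZVP//B3LYP-D3(BJ)/def2-SVP in the gas phase, in electronic energy, above the separated molecules.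

The blind forecast of 18.0 kcal/mol for the barrier in electronic energy above the separated molecules at ωB97M-V/def2-TZVP//B3LYP-D3(BJ)/def2-SVP in the gas phase lies 5.4 kcal/mol over the calculated value.

Now move the zero. The two partners can also sit together as a complex, a minimum of its own at the reactant end of the path, and counting from there yields a barrier of 17.5 kcal/mol at ωB97M-V/def2-TZVP//B3LYP-D3(BJ)/def2-SVP in the gas phase, in electronic energy, above the complex of the two partners. How far apart do the two zeros lie? Counted from the complex of the two partners the barrier in electronic energy at B3LYP-D3(BJ)/def2-SVP in the gas phase is 7.1 kcal/mol higher than counted from the separated molecules. One caution: in a basis of this size each partner borrows the other's basis functions once the two are close, which lowers the complex and the transition state by a few kcal/mol against the separated molecules (basis-set superposition).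

Next, leave every geometry alone and change only the method that prices it. With the saddle point and the minima on both sides kept as optimised at B3LYP-D3(BJ)/def2-SVP, the barrier in electronic energy above the separated molecules in the gas phase comes to 6.4 kcal/mol at B3LYP-D3(BJ)/def2-SVP, 10.5 kcal/mol at PBE0-D3(BJ)/def2-TZVP, 12.0 kcal/mol at ωB97X-D/def2-SVP, 15.5 kcal/mol at ωB97X-D/def2-TZVP and 12.6 kcal/mol at ωB97M-V/def2-TZVP.

Each of these can be set against the level that supplied the geometries. Taking them in turn, from B3LYP-D3(BJ)/def2-SVP to PBE0-D3(BJ)/def2-TZVP//B3LYP-D3(BJ)/def2-SVP the barrier, counted from the separated molecules, rises by 4.1 kcal/mol; both barriers are in electronic energy in the gas phase. Next, from B3LYP-D3(BJ)/def2-SVP to ωB97X-D/def2-SVP//B3LYP-D3(BJ)/def2-SVP the barrier, counted from the separated molecules, rises by 5.6 kcal/mol; both barriers are in electronic energy in the gas phase. The third of them reads the same way: from B3LYP-D3(BJ)/def2-SVP to ωB97X-D/def2-TZVP//B3LYP-D3(BJ)/def2-SVP the barrier, counted from the separated molecules, rises by 9.1 kcal/mol; both barriers are in electronic energy in the gas phase.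

That leaves the question of where the step leads, once the ring is closed. The path ends with a reaction energy of -49.1 kcal/mol at ωB97M-V/def2-TZVP//B3LYP-D3(BJ)/def2-SVP in the gas phase, in electronic energy, between the minima at the two ends of the path. The geometry level reports a reaction energy of -39.4 kcal/mol at B3LYP-D3(BJ)/def2-SVP in the gas phase, in electronic energy, between the minima at the two ends of the path. The free molecules show a reaction energy of -54.0 kcal/mol at ωB97M-V/def2-TZVP//B3LYP-D3(BJ)/def2-SVP in the gas phase, in electronic energy, between the separate, relaxed molecules of the two sides.

The blind forecast of -40.0 kcal/mol for the reaction energy in electronic energy between the separate, relaxed molecules of the two sides at ωB97M-V/def2-TZVP//B3LYP-D3(BJ)/def2-SVP in the gas phase lies 14.0 kcal/mol over the calculated value.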